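How do I read the step `CC(C)(C1CCC1)[S@H+:6][SiH2-:9]>>CC(C)(C1CCC1)[S:6][SiH3:9]`, and how firmly can I put a number on its barrier?

Si9-H6 has to form and S6-H6 has to break. As drawn, from left to right, this step is a shift of a hydrogen from sulfur to silicon in the Lewis adduct of a silylene with a single thiol molecule, the second half of the insertion into the S-H bond, computed in the gas phase. Start with the reactant, `CC(C)([SH+:6][SiH2-:9])C1CCC1`. S6 carries a formal positive charge and is drawn with a defined configuration; it is bound to H6, to Si9 and to a saturated carbon. That carbon also holds two methyl groups and a cyclobutyl ring of four carbons. Si9, the direct neighbour of S6, carries the formal negative charge and bears two hydrogens. In the product, `CC(C)([S:6][SiH3:9])C1CCC1`, both atoms are free of formal charge: Si9 bears the former H6 as its third hydrogen, and S6 bears Si9 and the saturated carbon, with no hydrogen left on it.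

The geometries come from B3LYP-D3(BJ)/def2-SVP; the barriers, electronic energies in the gas phase, count from the reactant at its lowest located minimum. Between B3LYP-D3(BJ)/def2-SVP and ωB97M-V/def2-TZVP this step's barrier moves by +3.8 kcal/mol: from 18.1 kcal/mol to 21.9 kcal/mol. The moves of 141 steps computed alike in its class have the median +3.7 kcal/mol; eight of ten are found in the span from +2.9 kcal/mol to +4.8 kcal/mol: this step lies inside that span. Take what B3LYP-D3(BJ)/def2-SVP gives for the barrier of a next step computed alike, add the class's median, and the result estimates the ωB97M-V/def2-TZVP barrier within an allowance of 1.1 kcal/mol: no fewer than eight of ten counted steps lay within the allowance. If nothing is added, this step's barrier at B3LYP-D3(BJ)/def2-SVP is 3.8 kcal/mol off the one at ωB97M-V/def2-TZVP; with the median added the sum reads 21.8 kcal/mol and misses by 0.1 kcal/mol: within the allowance. The 141 steps counted include this step.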